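Start with what the forecaster could see: the structures, the bonds that change, the level, the medium and the question asked. Any number of the calculation stayed hidden from it. Here is the reaction it had in front of it: `COC[N:4]=[N+:5]=[N-:1].C[C:7]#[C:8]c1ccco1>>COC[n:4]1[n:5][n:1][c:8](-c2ccco2)[c:7]1C`.

The step drawn here, read from left to right, is a 1,3-dipolar cycloaddition of an azide to an alkyne.

Partner A is `COC[N:4]=[N+:5]=[N-:1]`, which bears N1, N4 and N5, and partner B is `C[C:7]#[C:8]c1ccco1`, which bears C7 and C8.

What can you read off the drawing? N4 carries the methoxymethyl group, N1 is the terminal nitrogen, and N5 stands between them. C7 bears the methyl group and C8 bears the furan ring. Two bonds form: N4-C7 and N1-C8. The product holds a five-membered ring.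

So what did the forecaster make of this? The forecaster reasoned that partner B was internal and unactivated. It reasoned that the methyl and furan groups would raise the barrier at both forming bonds. The forecaster mistook N1 for the more nucleophilic end of the azide, which is in fact the substituted nitrogen, N4. It reasoned that the furan ring would stabilise developing positive character at C8. So N1-C8 should be the shorter forming bond at the transition state, and N4-C7 should be the longer one. The forecaster concluded that the transition state would be central.

Now you can open the calculation. What kind of path do you find? The path runs in one stage, and the saddle point carries a single imaginary frequency of 378i cm-1. N4-C7 makes up 41% of the stretching of the two forming bonds in the imaginary mode, while N1-C8 makes up 59% of the stretching of the two forming bonds in the imaginary mode.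

Before any energy, you need the ground rules: unless something else is named, barriers are counted from the complex of the two partners and given in enthalpy, in the gas phase, at ωB97M-V/def2-TZVP//B3LYP-D3(BJ)/def2-SVP.

What does it cost to reach that geometry? The electronic distortion energy of partner A at B3LYP-D3(BJ)/def2-SVP in the gas phase, 17.3 kcal/mol, is larger than that of partner B, 10.7 kcal/mol. The distorted partners then meet with an electronic interaction energy of -14.5 kcal/mol between the two distorted partners at the transition state at B3LYP-D3(BJ)/def2-SVP in the gas phase. Next comes a 13.6 kcal/mol barrier above the separated molecules, in electronic energy at B3LYP-D3(BJ)/def2-SVP in the gas phase. The main figure of the climb is a 23.6 kcal/mol barrier above the complex of the two partners, in enthalpy at ωB97M-V/def2-TZVP//B3LYP-D3(BJ)/def2-SVP in the gas phase. The blind forecast of 26.5 kcal/mol for the barrier in enthalpy above the complex of the two partners at ωB97M-V/def2-TZVP//B3LYP-D3(BJ)/def2-SVP in the gas phase came out 2.9 kcal/mol too high. The path ends with a reaction energy that comes to -65.0 kcal/mol between the minima at the two ends of the path, in enthalpy at ωB97M-V/def2-TZVP//B3LYP-D3(BJ)/def2-SVP in the gas phase.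

On to the geometry. How long are the forming bonds at the saddle point? The optimised structure has N4-C7 measuring 2.21 Å at the transition state. The forecast of 2.28 Å for N4-C7 came out 0.07 Å too long, which counts as a hit. On the side of the furan ring, the calculation has N1-C8 measuring 2.21 Å. The forecast of 2.15 Å for N1-C8 came out 0.06 Å too short, which counts as a hit. The new ring closes with N4-C7 measuring 1.37 Å at the product end of the path and N1-C8 measuring 1.37 Å.

You need one more convention here: the bond orders are of Wiberg's kind, in the IAO basis and the charges are IAO charges, at B3LYP-D3(BJ)/def2-SVP.

Where do the bonds stand at the saddle point? The bond order of N4-C7 at the transition state, 0.26, and that of N1-C8, 0.28, are about the same. Inside the azide and the alkyne stand an N5-N1 bond order of 2.16 at the transition state and a C7-C8 bond order of 2.38. Along the path N1-C8 and N4-C7 change together, with a synchronicity of 0.99 at the transition state. And how much of the journey is done? N4-C7 has covered 21% of the way to its product bond order at the transition state, and N1-C8 has covered 22% of the way to its product bond order. The two forming bonds have made 21% of their change in bond order on average. The blind forecast that the transition state would be central does not hold: the saddle point is early.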